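`COC(=O)O[C:6]1=[C:5](OC)[CH2:8][C:1](=O)[O:9][CH2:3]1>>COC(=O)O[C:6]([C:5](OC)=[CH2:8])=[CH2:3].O=[C:1]=[O:9]`

`CCC[C:6]1=[C:5](OC)[CH2:8][C:1](=O)[O:9][CH2:3]1>>CCC[C:6]([C:5](OC)=[CH2:8])=[CH2:3].O=[C:1]=[O:9]`

The pair shown is made of two reactions of a single class: from left to right as drawn, a retro-hetero-Diels-Alder loss of carbon dioxide from a 3,6-dihydro-2-pyranone to a diene each time.

Both reactions start from the same six-membered ring and end the same way, with an open chain and a molecule of carbon dioxide. Going in, the ring runs from the carbonyl carbon C1 through O9, C3, C6, C5 and C8 back to C1, with a double bond between C5 and C6 and a methoxy group on C5. Coming out, the ring is gone: C1 and O9 now belong to carbon dioxide, and C3, C6, C5 and C8 form a four-carbon diene with a methylene at each end. Two bonds are lost, C8-C1 and C3-O9. C8-C5 rises to a double bond, as do C6-C3 and O9-C1, and C5-C6 drops to a single bond.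

The one change between the two reactions is the group on C6. The methoxycarbonyloxy member carries a methoxycarbonyloxy group there, joined through an oxygen; the propyl member carries a propyl chain, joined through its end carbon. On the left-hand side, this group sits on a ring carbon whose double bond runs to C5. On the right-hand side, it sits on the same atom, now an inner carbon of the diene, double-bonded to C3. In both members, then, the group stands directly on an atom whose bonds change.

The structures of reactants and products were optimised once, at B3LYP-D3(BJ)/def2-SVP, and both levels use them; two reaction energies within 1.0 kcal/mol of each other are too close to call; otherwise the more negative one is named as the lower; what is compared throughout is the electronic reaction energy in the gas phase; right-hand side less left-hand side, taken between the separate, relaxed molecules of the two sides: that is either member's reaction energy.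

Taken at B3LYP-D3(BJ)/def2-SVP, the reaction energy is -0.8 kcal/mol in the methoxycarbonyloxy member's case and 0.6 kcal/mol in the propyl member's; the methoxycarbonyloxy member's reaction energy is the lower of the two, by 1.4 kcal/mol.

At B3LYP-D3(BJ)/def2-TZVP the methoxycarbonyloxy member shows a reaction energy of -6.6 kcal/mol, the propyl member one of -5.8 kcal/mol; with a difference of 0.8 kcal/mol no lower member is named.

On paper, the propyl member's reaction forwards and the methoxycarbonyloxy member's backwards add up to an exchange, whose energy is the propyl member's reaction energy less the methoxycarbonyloxy member's.

On going from B3LYP-D3(BJ)/def2-SVP to B3LYP-D3(BJ)/def2-TZVP the reaction energy of the methoxycarbonyloxy member shifts by -5.8 kcal/mol, the one of the propyl member by -6.4 kcal/mol; the difference was +1.4 kcal/mol and becomes +0.8 kcal/mol: a change of 0.6 kcal/mol.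

From 306 reactions of this class 387 pairs were formed and counted: 0.3 kcal/mol is the median size of a difference's change, 6.6 kcal/mol that of a reaction energy's shift; in eight pairs out of ten the change is 0.8 kcal/mol or less; 285 pairs can be ranked at B3LYP-D3(BJ)/def2-SVP, and at B3LYP-D3(BJ)/def2-TZVP the ranking is unchanged in 259, reversed in none and lost, as too close, in 26; this pair is part of that count.

On a further pair from this class, carry the difference at B3LYP-D3(BJ)/def2-SVP over unchanged; eight times out of ten the difference at B3LYP-D3(BJ)/def2-TZVP lies within 0.8 kcal/mol of that; in 259 of the 285 ranked pairs the lower member stays the same; one reaction energy alone shifts by 6.6 kcal/mol in the median, at least double the 0.3 kcal/mol of a difference; the accuracy of either level is not what these counts test.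

This pair: a change of 0.6 kcal/mol in the difference, within the 0.8 kcal/mol that covers eight pairs in ten; the methoxycarbonyloxy member lies lower at B3LYP-D3(BJ)/def2-SVP, while at B3LYP-D3(BJ)/def2-TZVP no lower member can be named.

How often such an estimate holds was counted on some computed cases of the class; for further cases it may hold less often.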